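The bond to be made in `COc1ccccc1[C:7]([C:5](C)=[CH2:8])=[N+:1]=[N-:2]>>COc1ccccc1[C:7]1=[C:5](C)[CH2:8][N:2]=[N:1]1` is C8-N2, and none has to be broken outright. C8-C5 and C7-N1 drop to single bonds and C5-C7 rises to a double bond.

The step drawn here, read from left to right, is a 1,5-electrocyclisation of a vinyldiazo compound to a 3H-pyrazole.

What is the reactant? It is an open chain. C8 is a methylene end, double-bonded to C5. C5 carries a methyl group and stands singly bonded to C7. C7 is the diazo carbon and carries a phenyl ring with a methoxy group in the ortho position. N1, the central nitrogen, has a formal positive charge, and N2, the end of the chain, has a formal negative charge.

What ring does the new bond close? N2 and C8 are the two ends of the chain, and joining them gives a five-membered ring of C7, C5, C8, N2 and N1.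

What does the product have at the reacting atoms? C8 is a saturated ring carbon with two hydrogens, and N1 and N2 carry no formal charge.

A barrier is counted from the reactant at its lowest located minimum; a solvent model enters by single points alone, on the geometries optimised in the gas phase; the level is B3LYP-D3(BJ)/def2-SVP throughout, and the kind of energy is electronic.

The barrier of this step is 22.9 kcal/mol in a conductor-like polarizable continuum model of acetonitrile, 22.5 kcal/mol in the SMD (solvation model based on density) continuum model of acetonitrile: a change of -0.4 kcal/mol.

Among the steps counted for the class, 97 in all, the shift of the barrier has -0.6 kcal/mol as its median and -0.7 kcal/mol to -0.3 kcal/mol as the span of eight in ten; this step is one of the counted; it lies within that span.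

Should a further step of the class come up, to get the barrier in the SMD model of acetonitrile, take 0.6 kcal/mol off the one in the conductor-like model of acetonitrile; the margin on that is 0.3 kcal/mol, the span's greatest distance from the median; such a margin leaves each model's own error aside.

For the step at hand, 22.9 kcal/mol less 0.6 kcal/mol gives 22.3 kcal/mol; in the SMD model of acetonitrile the calculation finds 22.5 kcal/mol; the two lie 0.2 kcal/mol apart, inside the margin; without the 0.6 kcal/mol of the rule the gap is 0.4 kcal/mol.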